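What could the forecaster see, and what was hidden from it? It had the drawn structures, the list of bonds that change, and the question asked. It had no energy, no length and no bond order from the calculation.

The structures themselves can be read by anyone. The reactant `N#[C:6][CH2:3][C:1](=O)[NH2:8]` carries a cyano group and an amide group on one methylene carbon, C3. The products are `O=[C:1]=[CH2:3]` and `N#[C:6][NH2:8]`. To get from one side to the other, N8-C6 forms, C3-C6 breaks and N8-C1 breaks. The four atoms N8, C1, C3 and C6 close a ring of four at the transition state. No hydrogen changes its place.

What did the forecaster make of this? The forecaster reasoned that a four-membered loop with no hydrogen transfer should offer poor orbital overlap while two sigma bonds are broken. It expected the cyano carbon and the lone pair on nitrogen to help only marginally. The forecaster argued that a strong bond between nitrogen and the carbonyl carbon would have to be given up. On the energy, it therefore expected a costly step. The forecaster judged the two fragments to be less stable than the starting amide, and it inferred that the transition state should look like the products. It expected C3-C6 to be already stretched there, and it expected N8-C6 to be on its way to a bond.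

What has to be known first? The geometry of the saddle point. The calculation gives N8-C6 at 1.49 Å and C3-C6 at 1.88 Å and N8-C1 at 1.79 Å at the transition state. Against what should these lengths be held? The two bonds that break start from C3-C6 at 1.46 Å at the reactant end of the path and N8-C1 at 1.36 Å. The bond that forms ends as N8-C6 at 1.34 Å at the product end of the path.

Lengths alone do not tell how much bonding remains, and for that a definition is needed: bond orders are Wiberg bond orders in the IAO basis and charges are IAO charges, at B3LYP-D3(BJ)/def2-SVP. For the new bond the calculation gives N8-C6 with a bond order of 0.86 at the transition state. For the two bonds that break, the bond order of C3-C6 at the transition state, 0.50, and that of N8-C1, 0.55, are about the same. The fourth bond of the ring appears as C1-C3 with a bond order of 1.24 at the transition state. How far has each bond gone? By the calculation, N8-C6 has made 70% of its change in bond order, C3-C6 has made 53% of its change in bond order, and N8-C1 has made 56% of its change in bond order. Over the whole ring, the three forming and breaking bonds have made 60% of their change in bond order on average. How evenly do the bonds move? The calculation gives a synchronicity of 0.91 at the transition state, and the path runs in one stage.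

Does charge pile up anywhere in the ring? On the methylene carbon the calculation finds -0.33 e on C3 at the reactant end of the path and then -0.43 e on C3 at the transition state. On the nitrogen it finds -0.47 e on N8 at the reactant end of the path and then -0.38 e on N8 at the transition state.

Now the energy can be asked for, and its convention must be fixed beforehand: unless something else is named, an energy here is an electronic energy at M06-2X/def2-TZVP on geometries from B3LYP-D3(BJ)/def2-SVP in the gas phase, and a barrier is counted from the minimum at the reactant end of the path. How high is the saddle point? The calculation gives a 94.7 kcal/mol barrier in electronic energy above the minimum at the reactant end of the path at M06-2X/def2-TZVP//B3LYP-D3(BJ)/def2-SVP in the gas phase. Where do the fragments end up? The calculation gives a reaction energy of 39.0 kcal/mol in electronic energy between the minima at the two ends of the path at M06-2X/def2-TZVP//B3LYP-D3(BJ)/def2-SVP in the gas phase.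

The guesses can now be taken one at a time. On the new bond: the blind forecast of 1.75 Å for N8-C6 at the transition state came out 0.26 Å too long. On the carbon-carbon bond: the forecast of 2.05 Å for C3-C6 came out 0.17 Å too long. On the place of the saddle point along the path: the blind forecast that the transition state would be late does not hold: the transition state is central. On the height of the climb: the blind forecast of 72.0 kcal/mol for the barrier in electronic energy above the minimum at the reactant end of the path at M06-2X/def2-TZVP//B3LYP-D3(BJ)/def2-SVP in the gas phase came out 22.7 kcal/mol too low.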